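`O=[c:2]1[o:6][c:5](-c2ccccc2Cl)[n:8][s:9]1>>O=[C:2]=[O:6].Clc1ccccc1[C:5]#[N+:8][S-:9]`

`COC[c:5]1[n:8][s:9][c:2](=O)[o:6]1>>COC[C:5]#[N+:8][S-:9].O=[C:2]=[O:6]`

Taken from left to right as drawn, the one reaction is a loss of carbon dioxide from a 1,3,4-oxathiazol-2-one to a nitrile sulfide and so is the other.

Same core in both: the left-hand side is one five-membered ring holding one sulfur, one nitrogen, one oxygen and two carbons, with a carbonyl oxygen outside the ring on one of those carbons. Ring order, for later: C2, O6, C5, N8, S9, back to C2, with the outside oxygen on C2. Each right-hand side is two separate molecules: carbon dioxide, made of C2, O6 and the outside oxygen, and an open chain C5-N8-S9 with a formal plus charge on N8 and a formal minus charge on S9. Two ring bonds break, C5-O6 and S9-C2. On the right, C2-O6 is a double bond and C5-N8 a triple bond. No bond joins two atoms that were unbonded on the left.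

Only the group on C5 changes. In the 2-chlorophenyl member it is a benzene ring bonded to C5 through one ring carbon, with chlorine on the neighbouring ring carbon. In the methoxymethyl member it is a methylene carbon bonded to C5, carrying the methoxy oxygen and its methyl. On both sides the group stands directly on C5, an atom whose bonds change: in the ring on the left, at the carbon end of the chain on the right. The chlorine and the methoxy oxygen lie further off.

The four reaction energies are computed at B3LYP-D3(BJ)/def2-SVP for the gas phase; the four numbers rest on the structures optimised at B3LYP-D3(BJ)/def2-SVP, on which the harmonic frequencies are computed at the same level; reaction energies are ranked with their signs, the more negative being the lower, and not ranked at 1.0 kcal/mol or less apart; either member's reaction energy is a difference between the separate, relaxed molecules of the two sides: right-hand side less left-hand side; a molecule's zero-point-corrected energy takes in, beside the electronic energy, the energy that its harmonic vibrations keep at absolute zero.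

Taken in electronic energy, the reaction energy is 10.4 kcal/mol in the 2-chlorophenyl member's case and 15.1 kcal/mol in the methoxymethyl member's: the 2-chlorophenyl member is lower in reaction energy by 4.7 kcal/mol.

In the zero-point-corrected energy, 8.0 kcal/mol is computed as the reaction energy of the 2-chlorophenyl member, 12.5 kcal/mol as that of the methoxymethyl member: the 2-chlorophenyl member is lower in reaction energy by 4.5 kcal/mol.

The methoxymethyl member's reaction energy less the 2-chlorophenyl member's equals the energy of an exchange on paper, in which the methoxymethyl member's reaction runs forwards and the 2-chlorophenyl member's backwards.

The 2-chlorophenyl member's reaction energy shifts by -2.4 kcal/mol between electronic energy and the zero-point-corrected energy; the methoxymethyl member's shifts by -2.6 kcal/mol; the difference reads +4.7 kcal/mol in electronic energy and +4.5 kcal/mol in the zero-point-corrected energy and so changes by 0.2 kcal/mol.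

From 157 reactions of this class 189 pairs were formed and counted: a pair's difference changes by a median of 0.1 kcal/mol, against 2.5 kcal/mol for a reaction energy alone, both as sizes; in eight pairs out of ten the change is 0.1 kcal/mol or less; 50 pairs can be ranked in electronic energy, and in the zero-point-corrected energy the ranking is unchanged in 48, reversed in none and lost, as too close, in 2; that count includes this pair.

If a further pair from the class is to be judged, estimate the difference in the zero-point-corrected energy by the one in electronic energy; eight times out of ten the two lie within 0.1 kcal/mol; the lower member stays the lower in 48 of 50 pairs that can be ranked; for a single reaction energy the median shift is 2.5 kcal/mol, two times the difference's 0.1 kcal/mol or more; the counts compare one setting with the other and give no verdict on the harmonic treatment.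

Carried over unchanged, this pair's difference would be off by 0.2 kcal/mol, outside the 0.1 kcal/mol allowed; the ranking is the same both times: the 2-chlorophenyl member lies lower in electronic energy and in the zero-point-corrected energy.

How often such an estimate holds was counted on some computed cases of the class; for further cases it may hold less often.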